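Which bonds have to be made and broken in `[CH2:3]=[S+:9][O-:1].CC(=O)c1ccc([C:4]#[CH:2])cc1>>CC(=O)c1ccc([C:4]2=[CH:2][O:1][S:9][CH2:3]2)cc1`, and what barrier does the step have?

As drawn, from left to right, this step is a 1,3-dipolar cycloaddition of a sulfine (a thiocarbonyl oxide) to an alkyne. Two new bonds form: C3-C4, from the methylene carbon of the sulfine to the alkyne carbon that bears the benzene ring, and O1-C2, from the sulfine oxygen to the terminal alkyne carbon with its hydrogen. Nothing in the drawing breaks outright. In the sulfine, the methylene carbon C3 is doubly bonded to S9, which carries a formal positive charge, while O1, singly bonded to S9, carries a formal negative one. The benzene ring of the alkyne holds an acetyl group para to C4. C3-S9 drops to a single bond, and C4-C2 goes from a triple bond in the alkyne to a double bond in the product. The product has no formal charges, and its new ring has five atoms, running C4, C2, O1, S9 and C3.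

The structures are the gas-phase ones throughout, and a solvent model is laid on them in single-point calculations; as its zero a barrier has the separated molecules; the barriers told here are electronic energies, all at B3LYP-D3(BJ)/def2-SVP. This step's barrier stands at 12.9 kcal/mol in the gas phase and at 14.4 kcal/mol in a conductor-like polarizable continuum model of toluene; that makes a shift of +1.5 kcal/mol. Looking at all 695 counted steps of this class, this change of medium moves the barrier by +1.7 kcal/mol in the median; +0.9 kcal/mol to +2.3 kcal/mol covers eight of ten steps; this step, itself counted, lies within that span. Where a further step of this class comes in, to get the barrier in the conductor-like model of toluene, add 1.7 kcal/mol to the one in the gas phase, plus or minus 0.8 kcal/mol, the farthest that the span runs from its median; what the margin covers is the shift's spread among the counted steps, not a model's error. Taking this step as the case, 12.9 kcal/mol plus 1.7 kcal/mol is 14.6 kcal/mol, and the calculation in the conductor-like model of toluene has 14.4 kcal/mol, and that leaves 0.2 kcal/mol, inside the margin; with nothing added the gap would be 1.5 kcal/mol. The def2-SVP basis is too small for the bonds of oxidised sulfur. With the geometries unchanged, a better level, ωB97M-V/def2-TZVP, gives this step a gas-phase barrier of 23.4 kcal/mol.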